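The problem as it is set: take the rearrangement `C/[C:7]([C:4](=O)[C:1](N)=O)=[CH:5]\N>>C[C:7](=[C:4]=O)[CH:5](N)[C:1](N)=O`, in which one molecule gives one molecule. How high is the barrier, and where between reactant and product does the transition state stand? The convention is fixed beforehand: unless something else is named, an energy here is an electronic energy at B3LYP-D3/TZVP in the gas phase, and a barrier is counted from the reactant as the data set optimised it on its own. The energies are the RGD1 data set's own, at B3LYP-D3/TZVP; the set assigned the saddle point to this reaction with a trained classifier and reports no path followed from it at a DFT level; bond orders and charges are ours, at B3LYP-D3(BJ)/def2-SVP on the data set's geometries.

What has to be known at the beginning is which bonds change. The drawn structures tell it. In the reactant, the amide carbon C1 is bonded to the ketone carbon C4, and C4 is bonded to C7, which bears a methyl group and a double bond to C5. C5 bears the amino group. In the product, C1 sits on C5, and C4 keeps only C7 and its oxygen as neighbours, as the middle carbon of a ketene. So C4-C1 breaks. C1-C5 forms. C4-C7 rises to a double bond. C7-C5 drops to a single bond. The four reacting atoms C1, C4, C7 and C5 make a ring of four atoms at the saddle point.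

What would one say of the barrier without a computer? The forecaster mistakenly reasoned that the amino-bearing C5 would act as the nucleophilic carbon toward C1, though in this enaminone C5 is electrophilic and the nucleophilic carbon is C7. It thought that C4-C1, joining two carbonyl carbons, should be a weak and polarised bond. The forecaster pictured a small ring of partial bonds at the saddle point, and it expected the loss of the conjugated reactant to cost energy. The forecaster concluded that the barrier would be high but moderated by the push and pull of the substituents.

How high is it, then? The calculation gives a barrier of 66.9 kcal/mol in electronic energy at B3LYP-D3/TZVP in the gas phase (above the reactant as the data set optimised it on its own). Held against that number, the blind forecast of 42.0 kcal/mol for the barrier in electronic energy at B3LYP-D3/TZVP in the gas phase (above the reactant as the data set optimised it on its own) came out 24.9 kcal/mol too low.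

What does the product side cost? The calculation gives a reaction energy of 17.5 kcal/mol in electronic energy at B3LYP-D3/TZVP in the gas phase (between the molecules of the two sides, each as the data set optimised it on its own). For the way back it gives a reverse barrier of 49.4 kcal/mol in electronic energy at B3LYP-D3/TZVP in the gas phase (above the product as the data set optimised it on its own).

Where does C1 sit at the saddle point? The forecaster expected C1 to stand roughly equally between its two partners. It guessed that the forming bond would be slightly the longer of the two. The calculated geometry has C1-C5 at 2.18 Å and C4-C1 at 2.05 Å at the transition state. On the forming bond, the forecast of 2.05 Å for C1-C5 came out 0.13 Å too short, which counts as a hit. On the breaking bond, the forecast of 1.95 Å for C4-C1 came out 0.10 Å too short, which counts as a hit.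

Distances alone do not say what remains of a bond, and a second measure is needed: by bond order is meant the Wiberg bond order in the IAO basis, by charge the IAO charge, at B3LYP-D3(BJ)/def2-SVP on the data set's geometries. The calculation gives a bond order of 0.30 for C1-C5 at the transition state and a bond order of 0.37 for C4-C1. As shares of each bond's change: C1-C5 stands at 33% of its change in bond order, and C4-C1 stands at 60% of its change in bond order. What of the two bonds that only change order? The calculation gives a bond order of 1.52 for C4-C7 and a bond order of 1.08 for C7-C5. How evenly do the changes go? The calculation gives a synchronicity of 0.70 at the transition state.

The last question is the position of the saddle point between the two sides. On average, the two forming and breaking bonds have made 47% of their change in bond order on average at the transition state. By that measure, this is a central transition state.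

The answer: a barrier of 66.9 kcal/mol in electronic energy at B3LYP-D3/TZVP in the gas phase (above the reactant as the data set optimised it on its own); a central transition state.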